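A: The forecaster's first thought on seeing `[H]/N=[C:7]([C:8](=O)O)/[C:6](C)=[CH:4]\C` and `C[C:6](=[C:7]=N)[CH:4](C)[C:8](=O)O` was of a carboxyl carbon that should wander along a chain of three carbons.
B: Let us read the bonds off the drawings before we go on.
A: C8 is the carboxyl carbon and it sits on the imine carbon C7. C8-C7 breaks. C8-C4 forms, and C4 is the alkene carbon that bears a methyl group and a hydrogen. C6 lies between C7 and C4.
B: What did the forecaster make of the saddle point?
A: The forecaster pictured C8 partly bonded to both ends of the chain. It reasoned that a thermal shift of this kind would have no easy orbital pathway. The forecaster judged that the carboxyl carbon would be a poor migrating group, and it expected a high barrier for that reason.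
B: And the position along the path?
A: The forecaster thought the product would be less stable than the reactant, since a conjugated chain would be traded for a cumulated one. It reasoned that a step of that sort should push the saddle point toward the product side. The forecaster concluded that the forming bond should be the shorter of the two there, and that both should be long for a carbon shared between two centres.
B: Then to the optimised structures. Where does C8 start and where does it end?
A: The calculation has C8-C7 at 1.54 Å at the reactant end of the path, and on the other side C8-C4 at 1.54 Å at the product end of the path.
B: How is the saddle point built?
A: The reacting atoms C8, C7, C6 and C4 form a ring of four atoms there, and the path runs in one stage. The new contact appears as C8-C4 at 2.11 Å at the transition state.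
B: On that distance, the forecast of 2.10 Å for C8-C4 came out 0.01 Å too short, which counts as a hit.
A: The departing contact is found as C8-C7 at 1.96 Å.
B: The forecast of 2.25 Å for C8-C7 came out 0.29 Å too long. How far have the bonds come in terms of bond order?
A: A convention comes in here: charges are IAO charges and bond orders are Wiberg bond orders in the IAO basis, at B3LYP-D3(BJ)/def2-SVP. At the saddle point C8-C4 has made 40% of its change in bond order at the transition state, and C8-C7 has made 51% of its change in bond order.
B: And the two as a pair?
A: On average the two forming and breaking bonds stand at 46% of their change in bond order. The chain itself shows a bond order of 1.45 for C7-C6 and a bond order of 1.27 for C6-C4.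
B: As to where the saddle point lies, the blind forecast that the transition state would be late does not hold: this is a central transition state.
A: That leaves the energies, and their convention: unless something else is named, an energy here is an electronic energy at ωB97M-V/def2-TZVP on geometries from B3LYP-D3(BJ)/def2-SVP in the gas phase, and a barrier is counted from the minimum at the reactant end of the path.
B: What separates the two minima?
A: The computed path ends with a reaction energy of 8.0 kcal/mol in electronic energy between the minima at the two ends of the path at ωB97M-V/def2-TZVP//B3LYP-D3(BJ)/def2-SVP in the gas phase.
B: How high is the climb?
A: Two functionals can be set beside the main one. One yields a barrier of 80.5 kcal/mol in electronic energy above the minimum at the reactant end of the path at B3LYP-D3(BJ)/def2-SVP in the gas phase. Another yields a barrier of 84.7 kcal/mol in electronic energy above the minimum at the reactant end of the path at M06-2X/def2-TZVP//B3LYP-D3(BJ)/def2-SVP in the gas phase. The main one yields a barrier of 84.9 kcal/mol in electronic energy above the minimum at the reactant end of the path at ωB97M-V/def2-TZVP//B3LYP-D3(BJ)/def2-SVP in the gas phase.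
B: The blind forecast of 52.0 kcal/mol for the barrier in electronic energy above the minimum at the reactant end of the path at ωB97M-V/def2-TZVP//B3LYP-D3(BJ)/def2-SVP in the gas phase came out 32.9 kcal/mol too low.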